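What has to change, bond by bond, in `COc1ccc([C:7](=[O:4])[SiH3:6])cc1>>COc1ccc([C:7][O:4][SiH3:6])cc1`?

Two bonds carry the change: Si6-O4 is new on the right-hand side, and Si6-C7 is lost. As drawn, from left to right, this step is a 1,2-shift of silicon from carbon to oxygen in an acylsilane.

Take the left side. The reactant `COc1ccc([C:7](=[O:4])[SiH3:6])cc1` is built on a benzene ring with two groups para to each other: a methoxy group and the carbonyl carbon C7. C7 has three partners: a ring carbon, O4 through a double bond, and Si6. O4 is bonded to C7 alone. Si6 belongs to a silyl group, and its other three partners are hydrogens.

Now the right side. The product `COc1ccc([C:7][O:4][SiH3:6])cc1` is a neutral molecule in which O4 bridges C7 and Si6. C7-O4 drops to a single bond. In the drawing, C7 has just two partners, the ring carbon and O4, and it bears no hydrogen and no formal charge: it is a divalent carbon, a carbene centre. The silyl group stands on O4, at the end of the chain that runs from the ring through C7.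

The comparison is of electronic energies in the gas phase; the geometries come from B3LYP-D3(BJ)/def2-SVP and stay the same at both levels; each reaction energy is taken between the reactant and the product, each at its lowest located minimum. This step's reaction energy is 30.5 kcal/mol at B3LYP/def2-SVP and 32.1 kcal/mol at B3LYP-D3(BJ)/def2-SVP; the shift is +1.6 kcal/mol. For this class (105 counted steps), the same change of level shifts the reaction energy by +1.8 kcal/mol in the median, by +0.9 kcal/mol to +2.8 kcal/mol in eight of ten; this step, one of those counted, lies inside that span. For a further step in this class, add 1.8 kcal/mol to the value at B3LYP/def2-SVP, and the result estimates that step's reaction energy at B3LYP-D3(BJ)/def2-SVP, give or take 1.0 kcal/mol, that span's farthest reach from its median; what the margin covers is the shift's spread among the counted steps, not the error of either level. On this step: 30.5 kcal/mol plus 1.8 kcal/mol gives 32.3 kcal/mol, against 32.1 kcal/mol at B3LYP-D3(BJ)/def2-SVP; the two values lie 0.2 kcal/mol apart, inside the margin.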